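Reading the drawing `CCOC(=O)[C:8]1=[CH:2][CH2:4][N:5]=[N:1][C@H:9]1C>>CCOC(=O)/[C:8]([CH:2]=[CH2:4])=[CH:9]\C.[N:5]#[N:1]` as a bench chemist, I start with the two groups: an ethyl ester group on C8 and a methyl group on C9, the carbon right beside it. C9 also carries one hydrogen and is bonded to N1, one end of the azo unit. The other end of that unit, N5, is bonded to C4, a methylene carbon with no group on it. C4 is bonded in turn to C2, which carries one hydrogen and is double-bonded to C8. Walk round and the ring closes: C8, C2, C4, N5, N1, C9, six atoms in all. That ring holds two double bonds, one between two carbons and one between the two nitrogens. The ester group therefore stands on a carbon of the ring's carbon-carbon double bond, and the methyl group on the carbon that holds N1. C9 is the one stereocentre of the ring as drawn.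

Now the right-hand side. Both nitrogens have left the ring as one molecule of nitrogen, and the six-membered ring is gone. Two bonds break: C4-N5 breaks and C9-N1 breaks. What remains is a diene, its four chain carbons in the order C4, C2, C8, C9. C4-C2 rises to a double bond, C8-C9 rises to a double bond, and C2-C8 drops to a single bond. N1-N5 rises to a triple bond. The ester group stays on C8, now an inner carbon of the diene, and the methyl group stays on C9. C4 ends up as the bare methylene end, and C9 is a stereocentre no longer. What a chemist wants next is the height of the barrier between this ring and the diene.

No structure was relaxed in a solvent: each number there rests on single points at the gas-phase geometries and is set against the gas phase; energies are electronic, at B3LYP-D3(BJ)/def2-SVP, the barrier counted from the minimum at the reactant end of the path; 0.5 kcal/mol or less counts as about the same. In the calculation, this step has a barrier of 7.6 kcal/mol in the gas phase. With the conductor-like model, acetonitrile raises the barrier by 1.9 kcal/mol; toluene raises it by 1.0 kcal/mol. With SMD, acetonitrile raises the barrier by 2.6 kcal/mol; toluene raises it by 1.4 kcal/mol. Between the conductor-like model and SMD the barrier differs most for acetonitrile: by 0.7 kcal/mol, SMD's being the higher. The charges are IAO charges. The labelled atoms are the six ring atoms as drawn, C2, C4, C8, C9, N1 and N5: at them C4-N5 breaks, C9-N1 breaks, C4-C2 rises to a double bond, C8-C9 rises to a double bond, N1-N5 rises to a triple bond, and C2-C8 drops to a single bond. Signs aside, the labelled atoms bear about as much charge at the transition state as at the reactant end of the path. Take 100 steps computed alike whose labelled atoms bear about as much charge, signs aside, at the transition state: acetonitrile in the conductor-like model lowers the barrier in 51 of them, leaves it about the same in 33 and raises it in 16; this step is among the 16 with the higher barrier; in SMD acetonitrile raises this step's barrier.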